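Start with me at the reactant end of the path, with the two partners as they are drawn and every bond of the reaction still in its drawn place: `O=C1CC[N+:5](=[CH2:4])[N-:6]1.C/[CH:9]=[CH:7]/C>>C[C@@H:9]1[CH2:4][N:5]2CCC(=O)[N:6]2[C@H:7]1C`. The step drawn here, read from left to right, is a 1,3-dipolar cycloaddition of an azomethine imine to an alkene.

Take the left-hand partner on its own, `[CH2:4]=[N+:5]1CCC(=O)[N-:6]1`, and you will see a five-membered ring that holds two nitrogens side by side, a carbonyl group and two methylene groups. Now add the labels. N5 carries the positive formal charge and a double bond to C4, a methylene carbon outside the ring. N6 is bonded to N5 and to the carbonyl carbon, and it carries the negative formal charge. Read along C4, N5 and N6: that chain of three atoms is the part of this partner that reacts, with C4 and N6 at its ends. The other partner, `C/[CH:9]=[CH:7]/C`, is an alkene, with C9 and C7 joined by the double bond and one methyl group on each of them.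

Now go to the right-hand side, `C[C@@H:9]1[CH2:4][N:5]2CCC(=O)[N:6]2[C@H:7]1C`. You can count two five-membered rings there, and they share the nitrogen-nitrogen bond. The new ring runs through C4, N5, N6, C7 and C9. Compare the two sides and you can name the changes. Two bonds form, C4-C9 and N6-C7. C4-N5 drops to a single bond, and so does C9-C7.

That is all the drawing can tell you, so you now need numbers for the path. Throughout, unless something else is named, barriers are counted from the complex of the two partners and given in electronic energy, in the gas phase, at B3LYP-D3(BJ)/def2-SVP. The bond orders are of Wiberg's kind, in the IAO basis.

Put your eye on C4-C9 and N6-C7, and you find that once 27% of the stretch of the path in which the bonds change lies behind, the electronic energy at B3LYP-D3(BJ)/def2-SVP in the gas phase has come to 11.2 kcal/mol above the complex of the two partners; C4-C9 measures 2.38 Å (bond order 0.20), N6-C7 measures 2.42 Å (0.14).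

Where does the transition state lie? The transition state lies at 42% of the stretch of the path in which the bonds change.

How high does it stand? The calculation gives a barrier of 13.5 kcal/mol in electronic energy above the complex of the two partners at B3LYP-D3(BJ)/def2-SVP in the gas phase; it also gives a barrier of 17.1 kcal/mol in electronic energy above the complex of the two partners at ωB97M-V/def2-TZVP//B3LYP-D3(BJ)/def2-SVP in the gas phase.

And how far along is it in bond order? At the transition state the two forming bonds stand, on average, at 34% of their change in bond order; under 40% counts as early and over 60% as late, so it is early; the per cent of the stretch measures something else, the place on the way. The path runs in one stage.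

Beyond the transition state, look again at C4-C9 and N6-C7, and you find that once 98% of the stretch of the path in which the bonds change lies behind, the electronic energy at B3LYP-D3(BJ)/def2-SVP in the gas phase has come to 21.6 kcal/mol below the complex of the two partners; C4-C9 measures 1.56 Å (bond order 0.96), N6-C7 measures 1.61 Å (0.88).

From the point at 98% of that stretch the energy has 12.5 kcal/mol yet to fall to the minimum at the product end of the path. The step comes out with a -34.1 kcal/mol reaction energy in electronic energy between the minima at the two ends of the path at B3LYP-D3(BJ)/def2-SVP in the gas phase.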